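Look first at what is drawn in `[CH2:4]=[C:1](F)[CH2:8][O:7][C:3](=[NH:6])C(F)(F)F`. The trifluoromethyl group sits on C3, which also carries O7 and N6. O7 links C3 to C8, and C8 is joined to C1, which carries the fluorine. C4 is the terminal alkene carbon on C1. Where must you end up? At `[CH2:8]=[C:1](F)[CH2:4][NH:6][C:3](=[O:7])C(F)(F)F`. N6-C4 forms and O7-C8 breaks. C3-O7 rises to a double bond and N6-C3 drops to a single bond. C8-C1 rises to a double bond and C1-C4 drops to a single bond. The atoms C3, N6, C4, C1, C8 and O7 form a ring of six atoms, in a chair transition state.

What would you expect from these groups? The forecaster reasoned that the trifluoromethyl group would pull electron density from C3 and weaken the bond from O7 to C8. It reasoned that the fluorine on C1 would stabilise partial positive charge on the allyl unit and lower the barrier, but was probably mistaken about that stabilisation, since a fluorine on the middle carbon cannot donate to the charge at the ends and mainly withdraws electron density. It still expected a demanding thermal step, since nothing would be charged or catalysed. The forecaster also expected a downhill reaction, since an amide carbon-oxygen double bond should replace a weaker carbon-nitrogen double bond.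

Now the climb itself, and first the conventions: energies are given in electronic energy at ωB97M-V/def2-TZVP//B3LYP-D3(BJ)/def2-SVP in the gas phase, unless something else is named, and a barrier is counted from the reactant at its lowest located minimum. For this saddle point the calculation gives a 40.3 kcal/mol barrier in electronic energy above the reactant at its lowest located minimum at ωB97M-V/def2-TZVP//B3LYP-D3(BJ)/def2-SVP in the gas phase. The blind forecast of 28.0 kcal/mol for the barrier in electronic energy above the reactant at its lowest located minimum at ωB97M-V/def2-TZVP//B3LYP-D3(BJ)/def2-SVP in the gas phase lies 12.3 kcal/mol under the calculated value.

Does the kind of energy matter? Begin with the vibrational zero point: going from electronic energy to electronic energy with zero-point energy at B3LYP-D3(BJ)/def2-SVP in the gas phase lowers the barrier, counted from the reactant at its lowest located minimum, by 1.3 kcal/mol. The barrier of this kind comes to a 39.1 kcal/mol barrier in electronic energy with zero-point energy above the reactant at its lowest located minimum at ωB97M-V/def2-TZVP//B3LYP-D3(BJ)/def2-SVP in the gas phase.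

The enthalpy of activation is the heat content of the transition state minus that of the reactant, with zero-point and thermal terms included. Here going from electronic energy to enthalpy at B3LYP-D3(BJ)/def2-SVP in the gas phase lowers the barrier, counted from the reactant at its lowest located minimum, by 1.8 kcal/mol. That kind of count yields a 38.6 kcal/mol barrier in enthalpy above the reactant at its lowest located minimum at ωB97M-V/def2-TZVP//B3LYP-D3(BJ)/def2-SVP in the gas phase.

And the free energy? Going from electronic energy to free energy (harmonic, 1 atm) at B3LYP-D3(BJ)/def2-SVP in the gas phase moves the barrier, counted from the reactant at its lowest located minimum, by 0.3 kcal/mol, which counts as about the same. You can write it down as a 40.7 kcal/mol barrier in free energy (harmonic, 1 atm) above the reactant at its lowest located minimum at ωB97M-V/def2-TZVP//B3LYP-D3(BJ)/def2-SVP in the gas phase. Treat the low modes differently and you get a 40.0 kcal/mol barrier in free energy (low modes after Grimme, 1 atm) above the reactant at its lowest located minimum at ωB97M-V/def2-TZVP//B3LYP-D3(BJ)/def2-SVP in the gas phase. Change the standard state and you read a 40.7 kcal/mol barrier in free energy (harmonic, 1 M) above the reactant at its lowest located minimum at ωB97M-V/def2-TZVP//B3LYP-D3(BJ)/def2-SVP in the gas phase, and with the Grimme treatment a 40.0 kcal/mol barrier in free energy (low modes after Grimme, 1 M) above the reactant at its lowest located minimum at ωB97M-V/def2-TZVP//B3LYP-D3(BJ)/def2-SVP in the gas phase.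

From where do you count? So far the zero has been the reactant at its lowest located minimum. The end of the path offers a second zero, and from it you get a 40.0 kcal/mol barrier in electronic energy above the minimum at the reactant end of the path at ωB97M-V/def2-TZVP//B3LYP-D3(BJ)/def2-SVP in the gas phase.

What about the far side of the step? The two relaxed molecules give a reaction energy in electronic energy between the separate, relaxed molecules of the two sides at ωB97M-V/def2-TZVP//B3LYP-D3(BJ)/def2-SVP in the gas phase that comes to -17.0 kcal/mol. The blind forecast of -18.0 kcal/mol for the reaction energy in electronic energy between the separate, relaxed molecules of the two sides at ωB97M-V/def2-TZVP//B3LYP-D3(BJ)/def2-SVP in the gas phase lies 1.0 kcal/mol under the calculated value and counts as a hit.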